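`[Pd+:2](<-[OH:3][B-:4](O)(O)[c:5]1ccc(F)cc1)(<-[P:1](C(C)(C)C)(C(C)(C)C)c1c(-c2ccccc2)cccc1)[c:6]1ncc(nc1C)NC(c1ocnc1)=O`

Next to the metal I find P1, C6 and O3. Here is the step: `[Pd+:2](<-[OH:3][B-:4](O)(O)[c:5]1ccc(F)cc1)(<-[P:1](C(C)(C)C)(C(C)(C)C)c1c(-c2ccccc2)cccc1)[c:6]1ncc(nc1C)NC(c1ocnc1)=O>>[Pd:2](<-[P:1](c1ccccc1-c1ccccc1)(C(C)(C)C)C(C)(C)C)([c:6]1ncc(nc1C)NC(=O)c1cnco1)([c:5]1ccc(cc1)F)<-[OH:3][B:4](O)O` P1 belongs to biphenylyl di-tert-butylphosphine. C6 belongs to a pyrazine ring with a methyl group beside it and an amide arm that ends in an oxazole ring. O3 is a hydroxyl oxygen on B4. B4 also holds two further hydroxyl groups and C5 of a fluorophenyl ring. At the start C5 is bound to B4 and already reaches the fourth site on Pd2. What happens here is the transmetalation of an aryl boronate to palladium. Pd2-C5 forms and C5-B4 breaks. In the final form I see Pd2 holding P1, C6, C5 and O3, and B4 holding only its oxygens. Behind structures and energies stands OrbMol v2 (a neural network potential). Before I open the numbers, I set down the blind forecast.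

The forecaster saw palladium as a cation held by the bulky phosphine, the electron-poor pyrazinyl carbon and the borate oxygen, with the ipso carbon already leaning in and much of the approach paid for. The step looked like a slide of an electron-rich boron-carbon bond onto an electrophilic metal through a strained ring of palladium, oxygen, boron and carbon. The hungry metal and a reasonably good migrating aryl group argued for a modest barrier, with some cost from the tert-butyl groups and the biphenyl arm. The downhill drive was placed in the collapse of gas-phase charge separation, which gave a strong palladium-aryl bond and neutral boric acid. Against that stood the aryl carbon opposite a strongly donating phosphine, a loosely held boric acid and an ion-paired contact already present at the start. At the transition state the forecaster pictured boron beginning to flatten, the oxygen staying bound and the aryl ring tilting toward palladium, an early and synchronous passage.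

Now the calculation. This is a single step of the cycle, from a complex treated as formed. I take the energies first. The zero is the first minimum, in gas-phase electronic energy. I find a climb of 8.5 kcal/mol to the saddle point. A single starting conformer lies behind the barrier. The guess for the barrier, 9.0 kcal/mol, turned out 0.5 kcal/mol too high. The end lies 6.9 kcal/mol below the start, and I count 15.4 kcal/mol for the reverse step. The forecast of -14.0 kcal/mol for end minus start proved 7.1 kcal/mol too low. Now I note the pedigree. The potential imitates ωB97M-V/def2-TZVPD.

Next I follow the bonds in play. Pd2-C5 goes from 2.37 Å through 2.17 Å at the top of the barrier to 2.03 Å. For the forming bond at the transition state the guess came to 2.20 Å, 0.03 Å too long. C5-B4 passes from 1.66 Å in the starting form to 2.01 Å at the top of the barrier. The guess for the breaking bond at the saddle point, 1.92 Å, proved 0.09 Å too short. B4-O3 moves from 1.54 Å through 1.46 Å at the top of the barrier to 1.39 Å. The amide arm and the oxazole ring ride along untouched. Pd2-C6 goes from 1.97 Å in the starting form to 1.98 Å at the top of the barrier and to 1.98 Å in the final form. Pd2-P1 comes to 2.40 Å at the top of the barrier, against 2.34 Å in the starting form and 2.49 Å in the final form. Last, I look at the metal. At the top of the barrier C5 stands opposite P1, and O3 opposite C6. At the top of the barrier the angle P1-Pd2-C5 is 171°, in the final form 173°.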